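I start with what the two paths share. Both begin from the same pair of molecules, `CC(C)=[S+][O-]` and `C#Cc1ccc(Br)cc1`. With labels on the reacting atoms, these are `C[C:9](C)=[S+:3][O-:4]` and `Brc1ccc([C:1]#[CH:7])cc1`. C9 carries the two methyl groups and is double-bonded to S3. S3 bears a formal plus charge and O4 a formal minus charge. In the alkyne, C1 carries the bromophenyl ring and C7 carries the hydrogen. Any route I draw joins C9 to one alkyne carbon and O4 to the other. Two bonds form. C9-S3 drops to a single bond. The triple bond C1-C7 becomes a double bond. Each product has a ring of five atoms: C9, S3, O4 and the two alkyne carbons.

Now the fork. It comes down to one choice: which alkyne carbon goes to which end. On one path, the new bonds are C9-C1 and O4-C7: `C[C:9](C)=[S+:3][O-:4].Brc1ccc([C:1]#[CH:7])cc1>>C[C:9]1(C)[S:3][O:4][CH:7]=[C:1]1c1ccc(Br)cc1`. The ring runs C9, S3, O4, C7, C1, and the product is `C[C:9]1(C)[S:3][O:4][CH:7]=[C:1]1c1ccc(Br)cc1`. I call this the substituted carbon at carbon path. On the other path, the new bonds are C9-C7 and O4-C1: `C[C:9](C)=[S+:3][O-:4].Brc1ccc([C:1]#[CH:7])cc1>>C[C:9]1(C)[S:3][O:4][C:1](c2ccc(Br)cc2)=[CH:7]1`. The ring runs C9, S3, O4, C1, C7, and the product is `CC1(C)C=C(c2ccc(Br)cc2)OS1`. I call this the substituted carbon at oxygen path.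

I fix my yardstick before I follow either one. Bond orders are Wiberg bond orders in the IAO basis, at B3LYP-D3(BJ)/def2-SVP. My questions are these. What does each transition state look like? How far have the new bonds come? How high is each barrier? Can I name one path over the other?

I take the substituted carbon at carbon path. Its reacting atoms form a ring of five atoms at the transition state. The optimised structure has 2.49 Å for C9-C1 and 1.89 Å for O4-C7 at the transition state of the substituted carbon at carbon path. Now the bond orders. On average the two forming bonds stand at 32% of their change in bond order.

I turn to the substituted carbon at oxygen path. Its transition state also has a ring of five reacting atoms. The computed structure has 2.04 Å for C9-C7 and 2.53 Å for O4-C1 at the transition state of the substituted carbon at oxygen path. Again I ask about the bond orders. On average the two forming bonds stand at 30% of their change in bond order.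

Now I need the heights. What follows is electronic energy at ωB97M-V/def2-TZVP on geometries from B3LYP-D3(BJ)/def2-SVP in the gas phase wherever nothing else is named, with each barrier counted from the separated molecules. I set the two barriers next to each other. The barrier in electronic energy above the separated molecules at ωB97M-V/def2-TZVP//B3LYP-D3(BJ)/def2-SVP in the gas phase on the substituted carbon at oxygen path, 23.8 kcal/mol, and that on the substituted carbon at carbon path, 23.6 kcal/mol, are about the same. Next comes the gap. The barrier in electronic energy above the separated molecules at ωB97M-V/def2-TZVP//B3LYP-D3(BJ)/def2-SVP in the gas phase of the substituted carbon at carbon path and that of the substituted carbon at oxygen path lie 0.2 kcal/mol apart, which counts as about the same. Can I name one path? The substituted carbon at carbon path and the substituted carbon at oxygen path lie too close to name a winner.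

Where do the two transition states differ? I ask about the balance between the two new bonds. The synchronicity at the transition state of the substituted carbon at oxygen path, 0.57, is smaller than that at the transition state of the substituted carbon at carbon path, 0.76. On the substituted carbon at oxygen path, which new bond has come further? C9-C7 is further along than O4-C1 at the transition state of the substituted carbon at oxygen path. Where do the transition states stand along their paths? The transition state is early in both paths.

I look at the two products next. The reaction energy in electronic energy between the separate, relaxed molecules of the two sides at ωB97M-V/def2-TZVP//B3LYP-D3(BJ)/def2-SVP in the gas phase on the substituted carbon at oxygen path, -48.7 kcal/mol, is lower than that on the substituted carbon at carbon path, -45.4 kcal/mol.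

One comparison remains, at the level of the geometries themselves. The barrier in electronic energy above the separated molecules at B3LYP-D3(BJ)/def2-SVP in the gas phase on the substituted carbon at oxygen path, 13.1 kcal/mol, and that on the substituted carbon at carbon path, 12.2 kcal/mol, are about the same.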